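Take nothing on trust, and begin at the reactant end of the path, where the drawing shows two separate molecules and no new bond between them. The step as drawn is `CC[C:8]#[N+:1][O-:5].C[C:4](C)=[S:7]>>CC[C:8]1=[N:1][O:5][C:4](C)(C)[S:7]1`.

The step drawn here, read from left to right, is a 1,3-dipolar cycloaddition of a nitrile oxide to a thiocarbonyl group.

What can the drawing alone establish? In `CC[C:8]#[N+:1][O-:5]`, C8 carries the ethyl group and is joined by a triple bond to N1. N1 bears the positive formal charge and is joined to O5, which bears the negative one. In `C[C:4](C)=[S:7]`, C4 carries two methyl groups and is joined by a double bond to S7. Two bonds form, C8-S7 and O5-C4. S7-C4 drops to a single bond, and C8-N1 is drawn triple on the left and double on the right. The ring drawn in `CC[C:8]1=[N:1][O:5][C:4](C)(C)[S:7]1` has five members: C8, N1, O5, C4 and S7. Three of these atoms come from `CC[C:8]#[N+:1][O-:5]` and two from `C[C:4](C)=[S:7]`. The ethyl group stays on C8, the two methyl groups stay on C4, and the formal charges are gone from the drawing on the right.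

That settles the connections and nothing beyond them. A drawing carries no distance and no energy. A sceptic asks for the terms of any number: energies are given in electronic energy at B3LYP-D3(BJ)/def2-SVP in the gas phase and a barrier is counted from the complex of the two partners, unless something else is named. Likewise, by bond order is meant the Wiberg bond order in the IAO basis.

What separates C8 from S7 and O5 from C4, and where does the energy stand at that point? 1% into the stretch of the path in which the bonds change, the electronic energy at B3LYP-D3(BJ)/def2-SVP in the gas phase stands at 5.8 kcal/mol above the complex of the two partners; C8-S7 is 2.86 Å long (bond order 0.05), O5-C4 is 2.65 Å long (0.06).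

Where does the transition state lie? 36% of the stretch of the path in which the bonds change lies before the transition state.

How high is that saddle point? The calculation gives a 9.9 kcal/mol barrier above the complex of the two partners, in electronic energy at B3LYP-D3(BJ)/def2-SVP in the gas phase. Beside it stands a 10.8 kcal/mol barrier above the complex of the two partners, in electronic energy at ωB97M-V/def2-TZVP//B3LYP-D3(BJ)/def2-SVP in the gas phase.

Is this an early saddle point or a late one, and by what measure? Judged by how far the bond changes have come at the transition state, 24% on average (under 40% early, over 60% late), the transition state is early; the per cent of the stretch says where it lies on the way, which is another measure. Along the path the bonds change in one stage.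

Which lengths and bond orders do C8-S7 and O5-C4 show past the saddle point? 75% into the stretch of the path in which the bonds change, the electronic energy at B3LYP-D3(BJ)/def2-SVP in the gas phase stands at 7.4 kcal/mol below the complex of the two partners; C8-S7 is 2.07 Å long (bond order 0.80), O5-C4 is 1.81 Å long (0.66).

From the point at 75% of that stretch the energy has 23.6 kcal/mol yet to fall to the minimum at the product end of the path. For the step the calculation finds a -31.0 kcal/mol reaction energy between the minima at the two ends of the path, in electronic energy at B3LYP-D3(BJ)/def2-SVP in the gas phase. For steps of this kind the more reliable ωB97M-V/def2-TZVP puts the reaction energy about 10 kcal/mol lower than B3LYP-D3(BJ)/def2-SVP does, which would make it about -41 kcal/mol for this step.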